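`CC[C:2]1=[C:9](C(F)(F)F)[O:7][C:3](=[O:4])[C:6]1=[O:10]`

Notes to self on this ring opening. The five-membered ring has an ethyl group on C2 and a trifluoromethyl group on C9. C3 and C6 each carry a carbonyl oxygen, O4 and O10, and O7 is the ring oxygen linking C3 to C9. As drawn: `CC[C:2]1=[C:9](C(F)(F)F)[O:7][C:3](=[O:4])[C:6]1=[O:10]>>CC[C:2]([C:9](C(F)(F)F)=[O:7])=[C:6]=[O:10].[C-:3]#[O+:4]`. As drawn, from left to right, this step is a loss of carbon monoxide from a furan-2,3-dione to an alpha-oxoketene.

Reading the bonds off the drawing: O7-C3 and C3-C6 break, so C3 leaves with O4 as carbon monoxide. C2-C9 drops to a single bond, C6-C2 rises to a double bond and C3-O4 rises to a triple bond. O7-C9 rises to a double bond, which leaves O7 as the carbonyl oxygen on C9.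

The forecaster reasoned that the trifluoromethyl group should make the new carbonyl at C9 a little less favorable and push the barrier up. The ethyl group was expected to help the developing ketene slightly. The forecaster argued that a very stable departing molecule should make the loss feasible. It thought the barrier would be set mainly by the cost of losing conjugation in the planar ring. On the energy of the whole step, the forecaster reasoned that forming carbon monoxide and relieving the ring should roughly offset trading two strong carbonyl bonds and a lactone for a cumulated ketene, a mistaken tally, since only the lactone's carbonyl leaves, while the one at C6 stays in the ketene and a new one forms at C9. It concluded that the step would be close to thermoneutral and slightly downhill.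

Time for numbers. Barriers are counted from the reactant at its lowest located minimum; unless something else is named they are given in electronic energy, in the gas phase, at ωB97M-V/def2-TZVP//B3LYP-D3(BJ)/def2-SVP. The calculation places the saddle point at a 28.5 kcal/mol barrier in electronic energy above the reactant at its lowest located minimum at ωB97M-V/def2-TZVP//B3LYP-D3(BJ)/def2-SVP in the gas phase. The blind forecast of 33.0 kcal/mol for the barrier in electronic energy above the reactant at its lowest located minimum at ωB97M-V/def2-TZVP//B3LYP-D3(BJ)/def2-SVP in the gas phase lies 4.5 kcal/mol over the calculated value.

Now the kinds of energy, one at a time. Zero-point energy is the vibrational energy that every molecule keeps even at absolute zero. With that term included, the step has a 25.9 kcal/mol barrier in electronic energy with zero-point energy above the reactant at its lowest located minimum at ωB97M-V/def2-TZVP//B3LYP-D3(BJ)/def2-SVP in the gas phase. Enthalpy comes next, with a 26.5 kcal/mol barrier in enthalpy above the reactant at its lowest located minimum at ωB97M-V/def2-TZVP//B3LYP-D3(BJ)/def2-SVP in the gas phase. Then the harmonic treatment gives a 25.5 kcal/mol barrier in free energy (harmonic, 1 atm) above the reactant at its lowest located minimum at ωB97M-V/def2-TZVP//B3LYP-D3(BJ)/def2-SVP in the gas phase. The treatment of the low modes brings a 25.4 kcal/mol barrier in free energy (low modes after Grimme, 1 atm) above the reactant at its lowest located minimum at ωB97M-V/def2-TZVP//B3LYP-D3(BJ)/def2-SVP in the gas phase. The standard state is the last switch, with a 25.5 kcal/mol barrier in free energy (harmonic, 1 M) above the reactant at its lowest located minimum at ωB97M-V/def2-TZVP//B3LYP-D3(BJ)/def2-SVP in the gas phase and a 25.4 kcal/mol barrier in free energy (low modes after Grimme, 1 M) above the reactant at its lowest located minimum at ωB97M-V/def2-TZVP//B3LYP-D3(BJ)/def2-SVP in the gas phase.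

The starting point of the count is a choice as well. A second zero gives a 28.6 kcal/mol barrier in electronic energy above the minimum at the reactant end of the path at ωB97M-V/def2-TZVP//B3LYP-D3(BJ)/def2-SVP in the gas phase.

Where the step leads is the remaining question. The path ends at a reaction energy of 11.7 kcal/mol in electronic energy between the minima at the two ends of the path at ωB97M-V/def2-TZVP//B3LYP-D3(BJ)/def2-SVP in the gas phase. The geometry level has a reaction energy of 17.6 kcal/mol in electronic energy between the minima at the two ends of the path at B3LYP-D3(BJ)/def2-SVP in the gas phase. The two sides show a reaction energy of 11.7 kcal/mol in electronic energy between the separate, relaxed molecules of the two sides at ωB97M-V/def2-TZVP//B3LYP-D3(BJ)/def2-SVP in the gas phase. The blind forecast of -3.0 kcal/mol for the reaction energy in electronic energy between the separate, relaxed molecules of the two sides at ωB97M-V/def2-TZVP//B3LYP-D3(BJ)/def2-SVP in the gas phase lies 14.7 kcal/mol under the calculated value.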